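`CO[C:7]1=[CH:1][CH:8]=[CH:5]CC1.CC[C:6]#[C:3]C(=O)OC`

Six reacting atoms make up the ring in which the bonds change at the saddle point: C7, C1, C8, C5, C6 and C3. They come from the two molecules of this reaction: `CO[C:7]1=[CH:1][CH:8]=[CH:5]CC1.CC[C:6]#[C:3]C(=O)OC>>CC[C:6]1=[C:3](C(=O)OC)[C@:7]2(OC)CC[C@H:5]1[CH:8]=[CH:1]2`. On the left, C7 carries the methoxy group and is double-bonded to C1, C8 is double-bonded to C5, and a single bond joins C1 to C8. In the second molecule, C6 carries the ethyl group, C3 carries the ester group, and a triple bond joins them. To reach the product, C7-C3 forms and C5-C6 forms. C1-C8 rises to a double bond. C7-C1 drops to a single bond, and C8-C5 drops to a single bond. C3-C6 stands as a double bond in the product.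

As drawn, from left to right, this step is a Diels-Alder reaction with an alkyne as the dienophile. Turning an acyl group about its bond to the alkyne carbon can give more than one saddle point, and only one of them is given here, so its barrier is not shown to be the lowest; in a check of twelve reactions of ester and ketone alkynes (b3lyp-d3bj with def2-svp, three starts each, one group turned) two or three were found, the next about as high as the lowest on ten.

What has to be known before a barrier for this saddle point means anything? First, where its geometry comes from. The saddle point and the minima on both sides were optimised at B3LYP-D3(BJ)/def2-SVP, and B3LYP/6-31G(d) and PBE0-D3(BJ)/def2-TZVP enter as single points on those geometries. How far does each single point stand from the geometry's own level, and in which direction? How high is the barrier at each level? What reaction energy belongs to each?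

The setting, unless another is named: electronic energy, B3LYP-D3(BJ)/def2-SVP, the gas phase, with a barrier measured from the separated molecules.

Each single point has to answer for itself. With B3LYP-D3(BJ)/def2-SVP as the reference, B3LYP/6-31G(d)//B3LYP-D3(BJ)/def2-SVP gives a barrier, counted from the separated molecules, that is 12.7 kcal/mol higher, in electronic energy in the gas phase. Turning to the second single point, with B3LYP-D3(BJ)/def2-SVP as the reference, PBE0-D3(BJ)/def2-TZVP//B3LYP-D3(BJ)/def2-SVP gives a barrier, counted from the separated molecules, that is 2.9 kcal/mol higher, in electronic energy in the gas phase.

Those are differences, and a sceptic also asks for the barriers themselves. With the saddle point and the minima on both sides kept as optimised at B3LYP-D3(BJ)/def2-SVP, the barrier in electronic energy above the separated molecules in the gas phase comes to 9.0 kcal/mol at B3LYP-D3(BJ)/def2-SVP, 21.7 kcal/mol at B3LYP/6-31G(d) and 11.9 kcal/mol at PBE0-D3(BJ)/def2-TZVP.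

Now the two sides of the arrow, taken level by level. The geometry's own level assigns the step a -45.6 kcal/mol reaction energy at B3LYP-D3(BJ)/def2-SVP in the gas phase, in electronic energy, between the separate, relaxed molecules of the two sides. The first single point brings a -32.5 kcal/mol reaction energy at B3LYP/6-31G(d)//B3LYP-D3(BJ)/def2-SVP in the gas phase, in electronic energy, between the separate, relaxed molecules of the two sides. The second brings a -47.6 kcal/mol reaction energy at PBE0-D3(BJ)/def2-TZVP//B3LYP-D3(BJ)/def2-SVP in the gas phase, in electronic energy, between the separate, relaxed molecules of the two sides.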